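A cyclopropane with hydroxyl groups on two of its ring carbons meets propene in `CC1(O)[CH2:9][CH:6]1[OH:1].C[CH:3]=[CH2:5]>>CC(O)([CH2:9][CH:3](C)[CH3:5])[CH:6]=[O:1]`. The class of this step gathers steps that start from two molecules, drawn from a public data set and recomputed at one level, in each of which, as here, a carbon-carbon bond forms, a carbon-hydrogen bond forms, a carbon-carbon bond breaks, a hydrogen-oxygen bond breaks, a carbon-oxygen single bond becomes a double bond and a carbon-carbon double bond becomes a single bond. For the class it counts which bonds change and which of them share an atom, nothing else in the molecules; no member has more than 10 non-hydrogen atoms. The cyclopropane has three distinct ring carbons. C6 carries one hydrogen and the hydroxyl group O1-H1. C9 is a methylene carbon bonded to C6. The third ring carbon, which has no label, is bonded to both and bears a methyl group and the second hydroxyl group. In propene, C3 is the internal alkene carbon and carries the methyl group, while C5 is the terminal methylene carbon, doubly bonded to C3. On the hydroxyl side, O1-H1 breaks and C5-H1 forms, with the hydrogen H1 ending on the terminal alkene carbon. On the carbon side, the ring bond C9-C6 breaks and C3-C9 forms, joining the methylene carbon of the cyclopropane to the internal alkene carbon. C6-O1 rises to a double bond, and C3-C5 drops to a single bond. At the saddle point the reacting atoms form a ring of six atoms, running through O1, H1, C5, C3, C9 and C6. The product `C[CH:3]([CH3:5])[CH2:9]C(C)(O)[CH:6]=[O:1]` is an open-chain hydroxy aldehyde: new in it are the aldehyde group at C6, the carbon chain through C3-C9, and a methyl group at C5, which leaves C3 bearing two methyl groups. B3LYP-D3(BJ)/def2-SVP for energies, geometries and harmonic frequencies alike, ideal gases at 298.15 K and 1 atm each; in this class two molecules meet at the saddle point, and barriers count from the separated molecules. A free energy of activation holds more than the electronic barrier: the changes in zero-point energy and thermal enthalpy, and the entropy change times minus the temperature. The electronic barrier of this step, 34.4 kcal/mol, becomes 45.1 kcal/mol in free energy: the correction amounts to +10.7 kcal/mol. By itself the entropy term is +13.1 kcal/mol: two molecules that moved freely are one unit at the saddle point, and that motion is now vibration. The class is counted over 67 steps: their median correction is +9.3 kcal/mol, and four in five of them fall between +7.6 kcal/mol and +10.8 kcal/mol; the step told here lies inside that range. For a further step of the class: its electronic barrier plus 9.3 kcal/mol, margin 1.7 kcal/mol: enough in at least four of five counted steps. Checked on this step itself: 43.7 kcal/mol from the rule, 45.1 kcal/mol from the calculation, a distance of 1.4 kcal/mol, inside the margin. On the same geometries the more reliable ωB97M-V/def2-TZVP gives this step an electronic barrier of 43.7 kcal/mol.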